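The forecaster thought first of the four-membered ring in `C[C:7]1=[C:1](C)[C@H:3](CC#N)[C:4]1=O>>C[C:7](/[C:1](C)=[CH:3]\CC#N)=[C:4]=O`, and of what opening it would release.

The step drawn here, read from left to right, is an electrocyclic ring opening of a cyclobutenone to a vinylketene.

What has to change? On the left, C4 carries the carbonyl oxygen and is joined in the ring to C3 and C7. C7 and C1 each bear a methyl group and share the ring double bond, and C3 bears one hydrogen and the cyanomethyl group. On the right the ring is gone. C4-C3 breaks, C7-C1 drops to a single bond, C1-C3 rises to a double bond, and C4-C7 rises to a double bond. That leaves C4 as the middle carbon of the ketene, between C7 and the oxygen. The cyanomethyl group comes through unchanged, and C3 keeps its hydrogen.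

How hard should that be? The forecaster reasoned that the opening would release energy and run downhill. It reasoned that the methyl groups on C7 and C1 would lower the barrier slightly, and that the release from the ring would lower it as well. The forecaster concluded with one estimate of the barrier in free energy.

Where should the transition state lie on the path? The forecaster reasoned that a step releasing energy should reach its transition state early. It pictured C4-C3 stretched only moderately at that point, with the new double bonds partly formed.

With the forecast laid down, the calculation comes next, and the height of the climb is the place to begin. What follows is free energy (harmonic, 1 M) at B3LYP-D3(BJ)/def2-TZVP on geometries from B3LYP-D3(BJ)/def2-SVP in the gas phase wherever nothing else is named, with each barrier counted from the reactant at its lowest located minimum. The calculation finds a barrier of 28.3 kcal/mol in free energy (harmonic, 1 M) above the reactant at its lowest located minimum at B3LYP-D3(BJ)/def2-TZVP//B3LYP-D3(BJ)/def2-SVP in the gas phase. The blind forecast of 30.0 kcal/mol for the barrier in free energy (harmonic, 1 M) above the reactant at its lowest located minimum at B3LYP-D3(BJ)/def2-TZVP//B3LYP-D3(BJ)/def2-SVP in the gas phase came out 1.7 kcal/mol too high, which counts as a hit. For the step from end to end it has a reaction energy in free energy (harmonic, 1 M) between the separate, relaxed molecules of the two sides at B3LYP-D3(BJ)/def2-TZVP//B3LYP-D3(BJ)/def2-SVP in the gas phase that comes to 3.8 kcal/mol. At this level the opening is uphill, so the forecaster's guess that it would run downhill does not hold.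

What stands at the top of that climb? The optimised saddle point has a single imaginary frequency of 513i cm-1, and the path has a single stage.

How long is the breaking bond there? The optimised structures show C4-C3 measuring 1.57 Å at the reactant end of the path, then C4-C3 measuring 2.16 Å at the transition state. The forecast of 2.10 Å for C4-C3 came out 0.06 Å too short, which counts as a hit.

A length speaks for one bond only, and the other changing bonds need a second measure, as do the atoms at the ends of the breaking bond. The bond orders are of Wiberg's kind, in the IAO basis and the charges are IAO charges, at B3LYP-D3(BJ)/def2-SVP. The computed charges place C4 with a charge of 0.37 e at the reactant end of the path, then C4 with a charge of 0.39 e at the transition state. At the other end of the bond stands C3 with a charge of -0.16 e at the reactant end of the path, then C3 with a charge of -0.24 e at the transition state.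

How far have the four changing bonds come? The saddle point carries a bond order of 0.38 for C4-C3 and a bond order of 1.34 for C4-C7. Beside these stand a bond order of 1.33 for C1-C3 and a bond order of 1.34 for C7-C1. C4-C3 has covered 61% of the way to its product bond order. As for the place of this structure on the path, the blind forecast that the transition state would be early does not hold: this is a late transition state.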